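Let me start at the one position that varies. It is a carbon of a benzene ring that also bears an allyloxy chain, and four groups are tried there: bromo, ethyl, acetoxy and methylthio. The four reactants are `C=CCOc1cccc(Br)c1`, `C=CCOc1cccc(CC)c1`, `C=CCOc1cccc(OC(C)=O)c1` and `C=CCOc1cccc(SC)c1`. I take bromo as my drawn example: `Br[c:10]1c[c:12]([O:2][CH2:1][CH:13]=[CH2:7])[cH:5][cH:11][cH:6]1>>Br[C:10]1=C[C:12](=[O:2])[C@@H:5]([CH2:7][CH:13]=[CH2:1])[CH:11]=[CH:6]1`.

What do all four share? The chain runs O2, C1, C13, C7, and O2 is joined to the ring at C12. C5 is a ring carbon next to C12. C5-C7 forms. O2-C1 breaks. That makes one bond formed and one bond broken, and the atoms O2, C1, C13, C7, C5 and C12 make a ring of six at the transition state. C12-O2 rises to a double bond. C1-C13 rises to a double bond. C13-C7 drops to a single bond. C5-C12 drops to a single bond. Further round the ring, C5-C11 drops to a single bond and C11-C6 rises to a double bond. C5 ends up with one hydrogen and the allyl chain. C12 ends up as a ketone carbon.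

Now, where is the varied group? I count round the ring. It sits on the carbon para to C5 and meta to C12. In the bromo and ethyl members that carbon is C10. The group is outside the ring of six atoms.

How do the groups differ as drawn? Bromo is one atom on the ring. Ethyl joins through carbon. Acetoxy joins through oxygen and methylthio through sulfur. I pair acetoxy with methylthio: each joins the ring through a two-bonded atom. Bromo and ethyl I keep as the other pair.

My questions are plain. How high is each barrier? Which other quantity changes from member to member? How far has each bond come at the transition state?

I need an energy scale now. Throughout, the level is ωB97M-V/def2-TZVP//B3LYP-D3(BJ)/def2-SVP in the gas phase and the energies are given in electronic energy, unless something else is named; a barrier is counted from the reactant at its lowest located minimum. I set bromo beside ethyl: the barrier in electronic energy above the reactant at its lowest located minimum at ωB97M-V/def2-TZVP//B3LYP-D3(BJ)/def2-SVP in the gas phase for the bromo member, 40.0 kcal/mol, and that for the ethyl member, 39.4 kcal/mol, are about the same. Next I set acetoxy beside methylthio: the barrier in electronic energy above the reactant at its lowest located minimum at ωB97M-V/def2-TZVP//B3LYP-D3(BJ)/def2-SVP in the gas phase for the acetoxy member, 38.4 kcal/mol, and that for the methylthio member, 39.0 kcal/mol, are about the same. Over all four members the calculation leaves a range of 1.6 kcal/mol between the lowest and the highest value of the barrier in electronic energy above the reactant at its lowest located minimum at ωB97M-V/def2-TZVP//B3LYP-D3(BJ)/def2-SVP in the gas phase in the series.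

What about the energy of the whole step? I take the reaction energy. In rising order of the reaction energy in electronic energy between the separate, relaxed molecules of the two sides at ωB97M-V/def2-TZVP//B3LYP-D3(BJ)/def2-SVP in the gas phase: the methylthio member, 5.4 kcal/mol; the ethyl member, 6.9 kcal/mol, and the acetoxy member, 7.6 kcal/mol, about the same; the bromo member, 8.8 kcal/mol.

Now I go to the saddle point itself, and I will want bond orders there. Bond orders are Wiberg bond orders in the IAO basis, at B3LYP-D3(BJ)/def2-SVP. I start with the distances. The optimised structures have C5-C7 at 2.20 Å and O2-C1 at 2.13 Å at the transition state of the bromo member, and C5-C7 at 2.20 Å and O2-C1 at 2.11 Å at the transition state of the ethyl member. For the other pair I find C5-C7 at 2.22 Å and O2-C1 at 2.15 Å at the transition state of the acetoxy member, and C5-C7 at 2.22 Å and O2-C1 at 2.09 Å at the transition state of the methylthio member.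

How far have C5-C7 and O2-C1 come? On average the two forming and breaking bonds stand at 54% of their change in bond order at the transition state of the bromo member, and on average the two forming and breaking bonds stand at 54% of their change in bond order at the transition state of the ethyl member. Turning to the other pair, on average the two forming and breaking bonds stand at 54% of their change in bond order at the transition state of the acetoxy member, and on average the two forming and breaking bonds stand at 53% of their change in bond order at the transition state of the methylthio member.

Which of the two bonds has come further? O2-C1 is further along than C5-C7 at the transition state of the bromo member, and O2-C1 is further along than C5-C7 at the transition state of the ethyl member. For the other pair, at the transition state of the acetoxy member, O2-C1 is further along than C5-C7, and O2-C1 is further along than C5-C7 at the transition state of the methylthio member.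

How evenly do the two bonds change? The calculation assigns a synchronicity of 0.72 at the transition state of the bromo member and a synchronicity of 0.73 at the transition state of the ethyl member. For the other pair it assigns a synchronicity of 0.70 at the transition state of the acetoxy member and a synchronicity of 0.72 at the transition state of the methylthio member.

One question remains: where does the saddle point stand on the path? The transition state is central in all four members.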